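Which bonds have to be made, and which have to give way, in `FC(F)(F)[C:4]#[N+:8][O-:9].COC(=O)[C:5]#[C:2]C(F)(F)F>>COC(=O)[c:5]1[c:4](C(F)(F)F)[n:8][o:9][c:2]1C(F)(F)F`? The step drawn here, read from left to right, is a 1,3-dipolar cycloaddition of a nitrile oxide to an alkyne. Two bonds form, C4-C5 and O9-C2, and you can find both by following the labels across the arrow.

Take the partners one at a time. The nitrile oxide is a chain of three reacting atoms: C4, N8 and O9. C4 carries a trifluoromethyl group and is joined to N8 by a triple bond. N8 carries the formal positive charge, and O9, held to N8 by a single bond, carries the formal negative charge. In the alkyne, C5 and C2 share a triple bond, and you will see that its two ends differ: C5 carries the methyl ester group, C2 a trifluoromethyl group.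

What meets what? The carbon end of the nitrile oxide, C4, joins C5, the alkyne carbon with the ester. Its oxygen end, O9, joins C2, the alkyne carbon with the trifluoromethyl group.

Does any bond break outright? As drawn, none does, and no atom leaves. C4-N8 and C5-C2 are triple bonds on the left, and neither stays triple on the right. At the saddle point, the reacting atoms C4, N8, O9, C2 and C5 form a ring of five atoms.

And what is new in the product? You now have an isoxazole, a five-membered ring closed by the two new bonds, and the formal charges are gone. C4 and C2 each bear a trifluoromethyl group, and C5 bears the ester.

Electronic energies in the gas phase, barriers from the separated molecules; both levels on geometries from B3LYP-D3(BJ)/def2-SVP. At B3LYP-D3(BJ)/def2-SVP this step's barrier is 6.0 kcal/mol, at ωB97M-V/def2-TZVP 10.2 kcal/mol: a move by +4.2 kcal/mol. Of its class 107 steps are computed alike: for them that move has a median of +4.4 kcal/mol, and eight of ten lie between +3.4 kcal/mol and +6.1 kcal/mol: this step lies inside that span. What to allow for on a next step of this class computed alike: 1.7 kcal/mol around the barrier at B3LYP-D3(BJ)/def2-SVP with the class's median added, as in eight of ten or more of these steps. Held against this step: the sum, 10.4 kcal/mol, lies 0.2 kcal/mol from the barrier at ωB97M-V/def2-TZVP, 10.2 kcal/mol: inside the allowance.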